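Bonds to make and break, read off `COC(=O)[C@:3]12[CH:8]=[CH:10][C@H:11]([C:2](=O)[O:7]1)[C:5](OC)=[CH:1]2>>COC(=O)[c:3]1[cH:8][cH:10][cH:11][c:5](OC)[cH:1]1.O=[C:2]=[O:7]`: C11-C2 and C3-O7 break, and no two atoms that start unbonded end up bonded.

As drawn, from left to right, this step is a retro-Diels-Alder loss of carbon dioxide from the bicyclic adduct of a 2-pyrone and an alkyne.

Left side, one molecule: a bicycle with bridgeheads C3 and C11 and three two-atom bridges between them. One bridge is C8 and C10, joined by a double bond, with C8 on C3 and C10 on C11. Another is C1 and C5, also joined by a double bond, with C1 on C3 and C5 on C11. The third is the lactone bridge: O7 on C3, C2 on C11, and C2 carrying a carbonyl oxygen besides its bond to O7. At the reacting atoms, C3 bears a methyl ester, C5 a methoxy group, and C11, C8, C10 and C1 one hydrogen each.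

Right side, two molecules. One is carbon dioxide, `O=[C:2]=[O:7]`, made of C2, O7 and the carbonyl oxygen; C2-O7 rises to a double bond. The other is `COC(=O)[c:3]1[cH:8][cH:10][cH:11][c:5](OC)[cH:1]1`, a benzene ring of the six carbons C3, C8, C10, C11, C5 and C1, with C1 between the ester carbon C3 and the methoxy carbon C5. C11-C10, C11-C5, C8-C3 and C3-C1 are drawn single on the left and gain double-bond character as ring bonds. C10-C8 and C5-C1, the two drawn double bonds on the left, are ring bonds of the benzene ring on the right.

Electronic energies in the gas phase are used throughout; each reaction energy is taken between the separate, relaxed molecules of the two sides; only the level of the energy changes: the geometries are those of B3LYP-D3(BJ)/def2-SVP. From M06-2X/def2-TZVP to ωB97M-V/def2-TZVP this step's reaction energy goes from -50.9 kcal/mol to -47.5 kcal/mol; the shift is +3.4 kcal/mol. Within the class, over 367 counted steps, the shift has a median of +2.7 kcal/mol, eight of ten from +2.4 kcal/mol to +3.2 kcal/mol; among those counted, this step lies over that span. For a further step in this class, the class's rule gives its reaction energy at ωB97M-V/def2-TZVP as the one at M06-2X/def2-TZVP plus 2.7 kcal/mol, usually to within 0.5 kcal/mol (how far the span above reaches from its median); what the margin covers is the shift's spread among the counted steps, not the error of either level. This step by the rule: -50.9 kcal/mol plus 2.7 kcal/mol comes to -48.2 kcal/mol; the calculation at ωB97M-V/def2-TZVP has -47.5 kcal/mol; the difference, 0.7 kcal/mol, is outside the margin.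

How often such an estimate holds was counted on some computed cases of the class; for further cases it may hold less often.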